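The groups at the reacting atoms can be read straight off the drawing: `CO[C+:2]([CH:7]=[CH2:6])[C:4](C(C)(C)C)=[CH2:5]>>CO[C:2]1=[C:4](C(C)(C)C)[CH2:5][CH2:6][CH+:7]1`. As drawn, from left to right, this step is a 4 pi electrocyclic ring closure of a pentadienyl cation.

The reactant carries its formal positive charge on C2, and C2 also bears a methoxy group through its oxygen. Its remaining two bonds go to C7 and to C4. C7 carries one hydrogen and is double-bonded to C6, a methylene end. C4 has no hydrogen: it bears a tert-butyl group and is double-bonded to C5, the other methylene end. The five-carbon chain therefore runs C5, C4, C2, C7, C6, with the charged carbon in the middle and the methoxy group on that middle carbon. The tert-butyl group stands on the neighbour of C2 on one side, and C7 on the other side has hydrogen as its one substituent, so the chain is unsymmetrical as drawn. The two ends, C5 and C6, carry hydrogen alone.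

These two ends are the carbons that must meet. C6-C5 forms, and it is the one new bond of the step; nothing breaks. C6-C7 drops to a single bond, and C4-C5 drops to a single bond. The product has a five-membered carbon ring made of C2, C4, C5, C6 and C7, with the methylene carbons C5 and C6 joined by the new bond. The ring double bond now lies between the carbon with the methoxy group and the carbon with the tert-butyl group, and the formal positive charge stands on C7, which keeps its hydrogen.

Counted from the reactant at its lowest located minimum: electronic energies, gas phase, geometries from B3LYP-D3(BJ)/def2-SVP throughout. This step's barrier reads 13.4 kcal/mol at B3LYP/def2-SVP and 13.1 kcal/mol at B3LYP-D3(BJ)/def2-SVP, a move by -0.3 kcal/mol. Eight of ten of the 87 steps of its class computed alike show a move between -2.3 kcal/mol and -0.2 kcal/mol, with a median of -1.2 kcal/mol: this step lies inside that span. What to allow for on a next step of this class computed alike: 1.1 kcal/mol around the barrier at B3LYP/def2-SVP with the class's median added, as in eight of ten or more of these steps. For this step too the sum came within the allowance: 12.2 kcal/mol, 0.9 kcal/mol from its barrier at B3LYP-D3(BJ)/def2-SVP; taken as it is, the barrier at B3LYP/def2-SVP misses that at B3LYP-D3(BJ)/def2-SVP by 0.3 kcal/mol; this step is one of the 87 steps counted.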